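Start with the groups you can read straight off the drawing of `CO/[CH:8]=[CH:7]/[CH2:2][B:9](OC)OC.[CH2:4]=[O:3]>>CO[C@@H:8]([CH:7]=[CH2:2])[CH2:4][O:3][B:9](OC)OC`. On the left stands a molecule with a chain of three carbons, C8, C7 and C2. What sits on C8? A methoxy group and a hydrogen, and a double bond joins C8 to C7, which carries one hydrogen of its own. And on C2, at the other end of the chain? You find two hydrogens and the boron, B9, and that boron carries two methoxy groups. The partner, `[CH2:4]=[O:3]`, is formaldehyde: C4 bears two hydrogens and a double bond to O3. As drawn, from left to right, this step is an allylboration of an aldehyde.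

Which bonds change? You can work that out by comparing the two sides, atom by atom. Two bonds form, one breaks, and three change their order. The new bond C8-C4 forms, joining the methoxy-bearing carbon to the carbon of formaldehyde, and O3-C4 drops to a single bond. The other new bond, B9-O3, forms between the oxygen of formaldehyde and the boron. C2-B9 breaks, so the boron parts from the methylene carbon. C7-C2 rises to a double bond, and C8-C7 drops to a single bond. How are the reacting atoms arranged at the saddle point? C8, C7, C2, B9, O3 and C4 form a ring of six atoms, in the shape of a boat. What is new in `[CH2:2]=[CH:7][C@@H:8]([CH2:4][O:3][B:9](OC)OC)OC`? C8 now bears the methoxy group, a hydrogen, a vinyl group made of C7 and C2, and the methylene carbon C4. The boron now holds three oxygens, O3 among them.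

Electronic energies in the gas phase, barriers from the separated molecules; both levels on geometries from B3LYP-D3(BJ)/def2-SVP.

+6.1 kcal/mol: by so much this step's barrier moves from B3LYP-D3(BJ)/def2-SVP, 5.0 kcal/mol, to B3LYP-D3(BJ)/def2-TZVP, 11.1 kcal/mol. The class's own record, 56 steps computed alike: a median move of +6.8 kcal/mol, eight of ten from +5.6 kcal/mol to +8.1 kcal/mol: this step lies inside that span. What to allow for on a next step of this class computed alike: 1.3 kcal/mol around the barrier at B3LYP-D3(BJ)/def2-SVP with the class's median added, as in eight of ten or more of these steps. For this step the sum is 11.8 kcal/mol and the barrier at B3LYP-D3(BJ)/def2-TZVP 11.1 kcal/mol: 0.7 kcal/mol apart, within the allowance.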